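Student: What goes on in `C[C:1]1=[CH:11][CH2:5][CH2:7][CH:12]=[C:10]1C=O.[CH2:3]=[CH2:9]>>C[c:1]1[cH:11][cH:5][cH:7][cH:12][c:10]1C=O.[CH3:3][CH3:9]`, and how high is the barrier?

Tutor: Let us read the drawing slowly. The left-hand molecule, `CC1=CCCC=C1C=O`, has a ring of six carbons. In the labelled form, `C[C:1]1=[CH:11][CH2:5][CH2:7][CH:12]=[C:10]1C=O`, C1 carries a methyl group and its ring neighbour C10 carries an aldehyde group. C1 is double-bonded to C11, and C10 is double-bonded to C12. That leaves C5 and C7, the two saturated ring carbons, joined to each other by a single bond. C5 is attached to C11, and C7 to C12. Neither group stands on C5 or C7: C11 and C12 lie between them and the two substituted carbons. Each of C5 and C7 bears two hydrogens, and we name one on each: H5 on C5, H7 on C7. The other partner, `[CH2:3]=[CH2:9]`, has C3 and C9, joined by a double bond.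

Now compare the right-hand side. There the former H5 is attached to C3 and the former H7 to C9. So H5-C3 and H7-C9 are new bonds, while H5-C5 and C7-H7 are lost: two bonds form and two break. C3-C9 drops to a single bond, which gives `CC`, and the ring comes out as `C[c:1]1[cH:11][cH:5][cH:7][cH:12][c:10]1C=O`, with the methyl and aldehyde groups still on C1 and C10.

The step drawn here, read from left to right, is a transfer of two hydrogens from a dihydroarene to an alkene, drawn as one step.

To follow the path we need two conventions. Unless the sentence names something else, read every energy as electronic energy at B3LYP-D3(BJ)/def2-SVP in the gas phase and every barrier as measured from the complex of the two partners. Also, the bond orders are of Wiberg's kind, in the IAO basis.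

Keep your eye on H5 and H7, the two atoms in transit: at 5% of the stretch of the path in which the bonds change, the electronic energy at B3LYP-D3(BJ)/def2-SVP in the gas phase is 11.0 kcal/mol above the complex of the two partners, with H5-C3 at 1.97 Å (bond order 0.05), H7-C9 at 1.94 Å (0.05), H5-C5 at 1.10 Å (0.89), C7-H7 at 1.11 Å (0.87).

Where on the path does the transition state lie? The transition state comes at 52% of the stretch of the path in which the bonds change. Judged by how far the bond changes have come, the transition state is early.

How high does it stand? The calculation gives a barrier of 26.8 kcal/mol above the complex of the two partners, in electronic energy at B3LYP-D3(BJ)/def2-SVP in the gas phase. Beside that figure goes a barrier of 37.2 kcal/mol above the complex of the two partners, in electronic energy at ωB97M-V/def2-TZVP//B3LYP-D3(BJ)/def2-SVP in the gas phase.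

Do the two new bonds, H7-C9 and H5-C3, change one after the other or together? Along the path H7-C9 and H5-C3 change together. And the two bonds that are lost, C7-H7 and H5-C5? Along the path C7-H7 and H5-C5 change together. Along the path the bonds change in one stage.

Now return to H5 and H7, with C3 and C9 in view: at 95% of the stretch of the path in which the bonds change, the electronic energy at B3LYP-D3(BJ)/def2-SVP in the gas phase is 19.4 kcal/mol below the complex of the two partners, with H5-C3 at 1.09 Å (bond order 0.90), H7-C9 at 1.09 Å (0.91), H5-C5 at 1.83 Å (0.06), C7-H7 at 1.84 Å (0.05).

At 95% of that stretch the path is not yet at its end: the energy there lies 23.5 kcal/mol above the minimum at the product end of the path. The step as drawn comes with a reaction energy that comes to -42.9 kcal/mol between the minima at the two ends of the path, in electronic energy at B3LYP-D3(BJ)/def2-SVP in the gas phase.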